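Question: for the fragmentation `[H]/N=[C:9](N)/[N:5]=[N:1]\[CH2:6][CH3:2]>>[CH2:2]=[CH2:6].[H]/N=[CH:9]\N.[N:5]#[N:1]`, how does the barrier differ among the levels applied to the same set of optimised structures?

Answer. Start with the reactant as drawn, `[H]/N=[C:9](N)/[N:5]=[N:1]\[CH2:6][CH3:2]`. C9 carries an amino group and an imino group and is bonded to N5. N5 is double-bonded to N1, and N1 bears an ethyl group through C6. C6 is bonded to C2, the methyl end of that ethyl group, and H2 is one of the hydrogens on C2. The products are ethene `[CH2:2]=[CH2:6]`, the amidine `[H]/N=[CH:9]\N` and dinitrogen `[N:5]#[N:1]`. To get there, C2-H2 breaks, C6-N1 breaks and C9-N5 breaks, while C9-H2 forms. C6-C2 rises to a double bond, N5-N1 rises to a triple bond, and the two nitrogen atoms leave as dinitrogen. At the saddle point the reacting atoms C9, N5, N1, C6, C2 and H2 form a ring of six atoms. The saddle point and the minima on both sides of it were optimised at B3LYP-D3(BJ)/def2-SVP in the gas phase; every other level is a single point on those structures.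

Two things are open. By how much does the barrier differ when the dispersion term is left out of the energy? By how much does it differ at the third level, with its own basis set?

A convention comes before any energy: unless something else is named, an energy here is an electronic energy at B3LYP-D3(BJ)/def2-SVP in the gas phase, and a barrier is counted from the minimum at the reactant end of the path.

The shifts are taken in the order of the levels' names. For the level that keeps the basis set, set against B3LYP-D3(BJ)/def2-SVP, B3LYP/def2-SVP//B3LYP-D3(BJ)/def2-SVP moves the barrier, counted from the minimum at the reactant end of the path, by 0.1 kcal/mol, which counts as about the same, both in electronic energy in the gas phase. For the remaining level, set against B3LYP-D3(BJ)/def2-SVP, ωB97M-V/def2-TZVP//B3LYP-D3(BJ)/def2-SVP raises the barrier, counted from the minimum at the reactant end of the path, by 6.2 kcal/mol, both in electronic energy in the gas phase.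

Now the barriers themselves, in the same order. At the geometry's own level the calculation gives a barrier in electronic energy above the minimum at the reactant end of the path at B3LYP-D3(BJ)/def2-SVP in the gas phase that comes to 43.3 kcal/mol. The first single point yields a barrier in electronic energy above the minimum at the reactant end of the path at B3LYP/def2-SVP//B3LYP-D3(BJ)/def2-SVP in the gas phase that comes to 43.3 kcal/mol. The second single point yields a barrier in electronic energy above the minimum at the reactant end of the path at ωB97M-V/def2-TZVP//B3LYP-D3(BJ)/def2-SVP in the gas phase that comes to 49.5 kcal/mol.

What do the same three levels give for the energy of the whole step, from minimum to minimum? The geometry's own level has a reaction energy of -26.2 kcal/mol in electronic energy between the minima at the two ends of the path at B3LYP-D3(BJ)/def2-SVP in the gas phase. Next comes a reaction energy of -29.2 kcal/mol in electronic energy between the minima at the two ends of the path at B3LYP/def2-SVP//B3LYP-D3(BJ)/def2-SVP in the gas phase. The series closes with a reaction energy of -32.6 kcal/mol in electronic energy between the minima at the two ends of the path at ωB97M-V/def2-TZVP//B3LYP-D3(BJ)/def2-SVP in the gas phase.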